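`C/[N:9]=[CH:6]/[CH:4]=[CH:3]\[O:8][C:1](=O)c1cccc(Cl)c1>>C[N:9](/[CH:6]=[CH:4]\[CH:3]=[O:8])[C:1](=O)c1cccc(Cl)c1`

`C[Si](C)(C)C[C:1](=O)[O:8]/[CH:3]=[CH:4]\[CH:6]=[N:9]\C>>C[Si](C)(C)C[C:1](=O)[N:9](C)/[CH:6]=[CH:4]\[CH:3]=[O:8]`

The two reactions shown share their class: either one, taken from left to right as drawn, is a 1,5-shift of an acyl group from oxygen to nitrogen.

The single change between the two reactions is the group on C1: a substituted phenyl ring in the 3-chlorophenyl member, a silicon-bearing methylene group in the (trimethylsilyl)methyl member. The left-hand side of each reaction is one open chain. C1 carries a carbonyl oxygen and is bonded to O8, and O8 is bonded to C3. C3 and C4 share a double bond, a single bond joins C4 to C6, and C6 and N9 share a double bond. N9 bears a methyl group. The right-hand side is also one open chain, with an amide at one end and an aldehyde at the other. The right-hand side has the bond N9-C1, which the left-hand side lacks, and the bond O8-C1 is gone. The drawing shows C6-C4 and C3-O8 as double bonds where the left-hand side has single bonds, and N9-C6 and C4-C3 as single bonds where the left-hand side has double bonds. The changed group stands on C1 on each side, directly on an atom whose bonds change. In the 3-chlorophenyl member, a ring carbon is the point of attachment, and the chlorine sits further off on the ring. In the (trimethylsilyl)methyl member, the methylene carbon is the point of attachment, and the silicon is the next atom along.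

The level B3LYP-D3(BJ)/def2-SVP and electronic energy are common to the four reaction energies; structures are not part of the comparison: reactants and products are the gas-phase ones in both media; lower means more negative or less positive, and a lower member is named only where the two differ by more than 1.0 kcal/mol; one definition serves both members: right-hand side less left-hand side, taken between the reactant and the product, each at its lowest located minimum.

In the gas phase the 3-chlorophenyl member shows a reaction energy of -6.3 kcal/mol, the (trimethylsilyl)methyl member one of -6.1 kcal/mol, 0.2 kcal/mol from each other: no lower member is named.

Taken in a conductor-like polarizable continuum model of acetonitrile, the reaction energy is -7.6 kcal/mol in the 3-chlorophenyl member's case and -9.7 kcal/mol in the (trimethylsilyl)methyl member's: a difference of 2.1 kcal/mol, and the (trimethylsilyl)methyl member lies lower.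

On paper, the (trimethylsilyl)methyl member's reaction forwards and the 3-chlorophenyl member's backwards add up to an exchange, whose energy is the (trimethylsilyl)methyl member's reaction energy less the 3-chlorophenyl member's.

Between the gas phase and the conductor-like model of acetonitrile the shifts in reaction energy are -1.3 kcal/mol for the 3-chlorophenyl member, -3.6 kcal/mol for the (trimethylsilyl)methyl member; the difference reads +0.2 kcal/mol in the gas phase and -2.1 kcal/mol in the conductor-like model of acetonitrile and so changes by 2.3 kcal/mol.

Within the class (168 counted pairs from 147 reactions), the median sizes are 2.0 kcal/mol for the shift of a reaction energy and 1.1 kcal/mol for the change of a difference; in eight pairs out of ten the change stays at 2.2 kcal/mol or less; for the 107 pairs that can be ranked in the gas phase, the ranking in the conductor-like model of acetonitrile is the same in 82, reversed in 2 and too close to call in 23; this pair was itself counted.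

If the pair is a new one of this class, the difference in the gas phase serves as the estimate in the conductor-like model of acetonitrile, to within 2.2 kcal/mol eight times out of ten; the lower member stays the lower in 82 of 107 pairs that can be ranked; for a single reaction energy the median shift is 2.0 kcal/mol, above the difference's 1.1 kcal/mol yet under two times that; the 2.2 kcal/mol reflects how the differences scatter, not how accurate the continuum model is.

This pair: a change of 2.3 kcal/mol in the difference, outside the 2.2 kcal/mol that covers eight pairs in ten; the call is too close in the gas phase; in the conductor-like model of acetonitrile the lower reaction energy belongs to the (trimethylsilyl)methyl member.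

How often such an estimate holds was counted on some computed cases of the class; for further cases it may hold less often.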